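`O=[N+]([O-])c1ccc(-c2ccc[c:1]([N+:6]#[C-:8])c2)cc1`

In this case the reacting atoms all lie in one substituent of a biaryl and the ring carbon that bears it. C1 is that ring carbon: it carries the isocyano group through N6, and C8 is the terminal carbon of the group. Each ring neighbour of C1 is a carbon bearing hydrogen, and one of these neighbours leads on to the ring carbon that holds the second aryl ring, which places the isocyano group meta to the biaryl link. That second ring bears a nitro group para to the same link.

The reaction as drawn is `O=[N+]([O-])c1ccc(-c2ccc[c:1]([N+:6]#[C-:8])c2)cc1>>O=[N+]([O-])c1ccc(-c2ccc[c:1]([C:8]#[N:6])c2)cc1`. On the left, N6 is bonded to C1 and joined by a triple bond to C8, with a formal positive charge on N6 and a formal negative charge on C8. On the right, C8 is bonded to C1 and joined by a triple bond to N6, and neither atom bears a formal charge. The isocyanide has become the nitrile, and reactant and product are isomers: no atom enters or leaves. Read as a change of connectivity, the ring carbon gives up its bond to nitrogen and takes up a bond to the terminal carbon of the same group. The triple bond between the two atoms of the group is drawn on both sides of the arrow. The nitro group and the biaryl link stand outside the bonds that change. What the drawings leave open is the height of the saddle point between these two structures.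

No structure was relaxed in a solvent: each number there rests on single points at the gas-phase geometries and is set against the gas phase; energies are electronic, at B3LYP-D3(BJ)/def2-SVP, the barrier counted from the minimum at the reactant end of the path; 0.5 kcal/mol or less counts as about the same. The calculation finds a barrier of 42.2 kcal/mol in the gas phase. Reactant and product both keep the nitro group para to the biaryl link. With the conductor-like model, acetonitrile raises the barrier by 0.3 kcal/mol; toluene raises it by 0.2 kcal/mol: both count as about the same as in the gas phase. In the product the cyano group stands on the ring position that the isocyano group holds in the reactant. With SMD, acetonitrile lowers the barrier by 0.5 kcal/mol; toluene lowers it by 0.3 kcal/mol: both count as about the same as in the gas phase. Between the conductor-like model and SMD the barrier differs most for acetonitrile: by 0.8 kcal/mol, SMD's being the lower. The cyano group of the product is joined to C1 through C8. By charge is meant the IAO charge. The labelled atoms are the ring carbon C1, the nitrogen N6 and the terminal carbon C8 of the isocyano group as drawn, and at them C1-C8 forms and C1-N6 breaks. At the transition state the labelled atoms bear about as much charge, signs aside, as at the reactant end of the path. Of every 100 steps computed alike whose labelled atoms bear about as much charge, signs aside, at the transition state, acetonitrile in the conductor-like model lowers the barrier in 55, leaves it about the same in 33 and raises it in 12: this step is one of the 33 with about the same barrier; in SMD acetonitrile leaves this step's barrier about the same.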